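The bonds to deal with in `CO[C:1]1=[C:6](C(F)(F)F)[O:2][C:9](=[O:7])[C:5]1=[O:10]>>CO[C:1]([C:6](C(F)(F)F)=[O:2])=[C:5]=[O:10].[C-:9]#[O+:7]` are O2-C9 and C9-C5, which have to break; the list of bonds to be made between separate atoms is empty. The step drawn here, read from left to right, is a loss of carbon monoxide from a furan-2,3-dione to an alpha-oxoketene. As a synthetic chemist I draw the starting material out atom by atom and then do the bookkeeping. The reactant `CO[C:1]1=[C:6](C(F)(F)F)[O:2][C:9](=[O:7])[C:5]1=[O:10]` is a five-membered ring of four carbons and one oxygen. Going round it, C1 is double-bonded to C6, C6 is joined to the ring oxygen O2, O2 is joined to C9, C9 is joined to C5, and C5 is joined back to C1. Two carbonyl groups sit side by side in that ring: C9 carries O7 and C5 carries O10. C9 has two oxygens on it, O7 and the ring oxygen O2, and its one carbon neighbour is C5. The substituents sit on the other two ring carbons. C1 bears a methoxy group, attached through its oxygen, and stands next to the C5 carbonyl. C6 bears a trifluoromethyl group and stands next to the ring oxygen O2. Take C9 and O7 out of the ring and what leaves is carbon monoxide, `[C-:9]#[O+:7]`: C9 goes off with its own oxygen, and C9-O7 rises to a triple bond. What stays behind is the open chain `CO[C:1](=[C:5]=[O:10])[C:6](=[O:2])C(F)(F)F`. In that chain O2 has C6 as its sole neighbour, and O2-C6 rises to a double bond, giving a ketone that carries the trifluoromethyl group. C5 has C1 and O10 as its neighbours, and C5-C1 rises to a double bond. That makes C5 the middle carbon of a ketene unit, with C1 at one end and O10 at the other. C1-C6 drops to a single bond. C1 keeps the methoxy group and now links the ketene unit to the ketone carbon C6. C5-O10 is drawn as a double bond on both sides of the arrow. One molecule goes in and two come out. Energies are electronic, at B3LYP-D3(BJ)/def2-SVP in the gas phase, counted from the minimum at the reactant end of the path; how far a bond has come means the share made of its change in Wiberg bond order between the path's two ends. 29.5 kcal/mol up to the saddle point, +21.5 kcal/mol from end to end of the path. At the saddle point O2-C9 measures 2.17 Å (bond order 0.19) and C9-C5 measures 2.05 Å (bond order 0.38). 70%: so far, on the mean, the two breaking bonds have come at the saddle point; over 158 steps of the class, computed alike, the median is 69%, and the middle eight tenths run from 65% to 74%: this step lies inside that span. Of these steps the half with a reaction energy of +18.8 kcal/mol or under has its saddle points at a median of 67%, the other half at 72%: in this class the bonds have come less far at the saddle points of the less uphill steps; this step is of the more uphill half. Beside two other classes computed alike, from the most downhill on, each with its median reaction energy and the median of how far the bonds have come at its saddle points: a 1,3-dipolar cycloaddition of an azide to an alkyne, 145 steps: -66.6 kcal/mol, 22%; a Claisen-type [3,3]-sigmatropic rearrangement of an allyl vinyl or allyl aryl ether, sulfide or amine, 2,117 steps: -16.3 kcal/mol, 44%; this step's class, 158 steps: +18.8 kcal/mol, 69%. In 78 of every 100 steps of this step's class the bond that stands in O2-C9's place is further along at the saddle point than the one in C9-C5's, in 0 the other way round; in 22 the two are level or no call can be made; in this step O2-C9 is the further along. Eight of ten or more of the steps of this step's class keep within 5 points of its median; allow for as much on a next step of the class; less far the less uphill that next step is.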